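`C[Si](C)(C)[C:1]([N-:5][N+:3]#[C:6]C)=[C:7](C)[CH3:10]`

The bond to be made is H10-C6 and the bond to be broken is H10-C10, in this reaction: `C[Si](C)(C)[C:1]([N-:5][N+:3]#[C:6]C)=[C:7](C)[CH3:10]>>C[Si](C)(C)/[C:1](=[N:5]/[N:3]=[CH:6]/C)[C:7](C)=[CH2:10]`.

The step drawn here, read from left to right, is a [1,6] shift of hydrogen from a methyl group, cis to the dipole on the far carbon of the vinyl group, to the nitrile carbon of an N-vinyl nitrile imine, giving an azine.

This shift is one of two rival steps of this nitrile imine, and this calculation does not show it to beat the other, ring closure to a 4H-pyrazole.

What is the molecule on the left? It is the nitrile imine, neutral overall, with formal charges on two neighbouring nitrogens: N5 carries the negative charge and N3 the positive one. N3 is triply bonded to C6, which bears a methyl group. N5 is bonded to C1, and C1 carries a trimethylsilyl group and a double bond to C7. C7 bears two methyl groups, and one of them is C10, which holds H10.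

What is the molecule on the right? It is the azine, free of formal charges. C6 carries the former H10 and a methyl group. C1 carries the trimethylsilyl group and C7, and C7 carries a methyl group and the methylene end C10.

Which bonds differ between the two drawings? H10 passes from C10 to C6. C10-C7 rises to a double bond, and C1-N5 rises to a double bond. C7-C1 drops to a single bond. N3-C6, triple on the left, is double on the right.

What remains at the two reacting carbons? C10 has two hydrogens on the right, and C6 has one.

The geometries come from B3LYP-D3(BJ)/def2-SVP and stay the same at both levels; the comparison is of electronic energies in the gas phase; by reaction energy is meant the difference between the reactant and the product, each at its lowest located minimum.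

From M06-2X/def2-TZVP to ωB97M-V/def2-TZVP this step's reaction energy goes from -26.2 kcal/mol to -30.2 kcal/mol; the shift is -4.0 kcal/mol.

For this class (99 counted steps), the median shift is -3.7 kcal/mol, with eight of ten between -5.1 kcal/mol and -2.9 kcal/mol; this step, not one of those counted, lies inside that span.

For a further step of this class, the estimate of the reaction energy at ωB97M-V/def2-TZVP is the value at M06-2X/def2-TZVP less 3.7 kcal/mol, give or take 1.4 kcal/mol, that span's farthest reach from its median; the margin is on the shift between the two levels alone, not on how accurate either level is.

Worked on this step, -26.2 kcal/mol less 3.7 kcal/mol makes -29.9 kcal/mol; the calculation at ωB97M-V/def2-TZVP has -30.2 kcal/mol; the two values lie 0.3 kcal/mol apart, inside the margin; taken over unchanged, the value at M06-2X/def2-TZVP would lie 4.0 kcal/mol from the one at ωB97M-V/def2-TZVP.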